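`COC(=O)O[C:4]1=[CH:8][C@H:5](c2ccccc2)[N:6]=[N:3][CH2:7]1`

The starting material has a six-membered ring. C5 carries a phenyl group and one hydrogen. C8, next to it, carries one hydrogen and shares a double bond with C4. C4 carries the methyl carbonate through an oxygen. C7 is a plain methylene between C4 and N3, and N3 and N6 are joined by a double bond. As drawn, the reaction is `COC(=O)O[C:4]1=[CH:8][C@H:5](c2ccccc2)[N:6]=[N:3][CH2:7]1>>COC(=O)O[C:4](/[CH:8]=[CH:5]/c1ccccc1)=[CH2:7].[N:6]#[N:3]`. C5-N6 and C7-N3 break, and the two nitrogens leave as dinitrogen. C5-C8 rises to a double bond, C4-C7 rises to a double bond, and C8-C4 drops to a single bond.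

As drawn, from left to right, this step is a retro-Diels-Alder loss of dinitrogen from a 3,6-dihydropyridazine to a diene.

From these structures one would expect both carbon-nitrogen bonds to break in a single concerted move. The forecaster reasoned that the strong pull of forming dinitrogen should show early along the path. It reasoned that the phenyl group on C5 should steady the character developing there and that the carbonate oxygen on C4 should ease the electron shift. The forecaster judged that these groups would bring the barrier somewhat below that of the bare parent ring. It still expected a barrier of the ordinary thermal pericyclic kind. The forecaster expected the new triple bond of dinitrogen and the conjugated phenyl diene to outweigh the lost carbon-nitrogen and azo bonds and leave the step strongly downhill.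

What follows is electronic energy at ωB97M-V/def2-TZVP on geometries from B3LYP-D3(BJ)/def2-SVP in the gas phase wherever nothing else is named, with each barrier counted from the reactant at its lowest located minimum. For this ring the calculation finds a barrier in electronic energy above the reactant at its lowest located minimum at ωB97M-V/def2-TZVP//B3LYP-D3(BJ)/def2-SVP in the gas phase that comes to 11.7 kcal/mol. As for the height of the climb, the blind forecast of 27.0 kcal/mol for the barrier in electronic energy above the reactant at its lowest located minimum at ωB97M-V/def2-TZVP//B3LYP-D3(BJ)/def2-SVP in the gas phase was 15.3 kcal/mol too high.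

The count can also start from the structure that the path itself leaves from. From there the calculation reaches a barrier in electronic energy above the minimum at the reactant end of the path at ωB97M-V/def2-TZVP//B3LYP-D3(BJ)/def2-SVP in the gas phase that comes to 10.1 kcal/mol.

Next comes the choice of method. Keeping the structures of the saddle point and of the minima on both sides as B3LYP-D3(BJ)/def2-SVP gave them, the barrier in electronic energy above the reactant at its lowest located minimum in the gas phase is 8.6 kcal/mol at B3LYP-D3(BJ)/def2-SVP, 10.6 kcal/mol at M06-2X/def2-TZVP, 12.2 kcal/mol at PBE0-D3(BJ)/def2-SVP, 12.3 kcal/mol at ωB97X-D/6-311+G(d,p) and 11.7 kcal/mol at ωB97M-V/def2-TZVP. Seen as steps away from the geometry's own method, in electronic energy in the gas phase, the change from B3LYP-D3(BJ)/def2-SVP to M06-2X/def2-TZVP//B3LYP-D3(BJ)/def2-SVP raises the barrier, counted from the reactant at its lowest located minimum, by 2.0 kcal/mol. Likewise, in electronic energy in the gas phase, the change from B3LYP-D3(BJ)/def2-SVP to PBE0-D3(BJ)/def2-SVP//B3LYP-D3(BJ)/def2-SVP raises the barrier, counted from the reactant at its lowest located minimum, by 3.6 kcal/mol. For the third comparison, in electronic energy in the gas phase, the change from B3LYP-D3(BJ)/def2-SVP to ωB97X-D/6-311+G(d,p)//B3LYP-D3(BJ)/def2-SVP raises the barrier, counted from the reactant at its lowest located minimum, by 3.6 kcal/mol.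

The step ends with a -40.8 kcal/mol reaction energy in electronic energy between the minima at the two ends of the path at ωB97M-V/def2-TZVP//B3LYP-D3(BJ)/def2-SVP in the gas phase. The geometry's own method has a -38.3 kcal/mol reaction energy in electronic energy between the minima at the two ends of the path at B3LYP-D3(BJ)/def2-SVP in the gas phase. The calculation also gives a -38.9 kcal/mol reaction energy in electronic energy between the separate, relaxed molecules of the two sides at ωB97M-V/def2-TZVP//B3LYP-D3(BJ)/def2-SVP in the gas phase. The blind forecast of -46.0 kcal/mol for the reaction energy in electronic energy between the separate, relaxed molecules of the two sides at ωB97M-V/def2-TZVP//B3LYP-D3(BJ)/def2-SVP in the gas phase was 7.1 kcal/mol too low.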